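Question: by which transition-state shapes can this allyl vinyl ether rearrange, how high is each barrier, and in what do the two saddle points differ?

Both paths begin from the same molecule, `C/[CH:8]=[CH:4]/[CH2:5][O:1]/[CH:9]=[CH:2]/C#N`. In it O1 joins the methylene carbon C5 to the vinylic carbon C9. C9 is doubly bonded to C2, which bears the cyano group, and C5 is attached to C4, which is doubly bonded to the methyl-bearing C8. The list of changing bonds is the same on both paths. C2-C8 forms and O1-C5 breaks. C9-O1 rises to a double bond and gives the aldehyde group, and C5-C4 rises to a double bond and gives the terminal vinyl group. C2-C9 drops to a single bond, and C4-C8 drops to a single bond as well. In each case the reacting atoms form a ring of six atoms at the transition state. The fork lies in the shape of that ring, and the paths go by its name: chair and boat. C2 and C8 both become stereocentres, and the two shapes lead to different relative configurations there. The chair path, `C/[CH:8]=[CH:4]/[CH2:5][O:1]/[CH:9]=[CH:2]/C#N>>C[C@@H:8]([CH:4]=[CH2:5])[C@@H:2](C#N)[CH:9]=[O:1]`, ends at `[CH2:5]=[CH:4][C@H:8](C)[C@@H:2](C#N)[CH:9]=[O:1]`. The boat path ends at `[CH2:5]=[CH:4][C@H:8](C)[C@H:2](C#N)[CH:9]=[O:1]`, which has the other configuration at C2.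

Three things are open. How high is each barrier from the common reactant? Do the two diastereomeric products differ in energy? And how far have the forming and the breaking bond come in each six-membered ring?

For the bonds a convention is needed: by bond order is meant the Wiberg bond order in the IAO basis, by charge the IAO charge, at B3LYP-D3(BJ)/def2-SVP. Take the chair ring to begin with and ask which of the two sigma bonds has changed further. There, O1-C5 is further along than C2-C8 at the chair transition state. The same question put to the other ring has the same kind of answer: O1-C5 is further along than C2-C8 at the boat transition state. As for the place of each saddle point between its two ends, the transition state is central in both paths.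

Now the energies, with their convention stated once: the level is ωB97M-V/def2-TZVP//B3LYP-D3(BJ)/def2-SVP in the gas phase and the energies are given in electronic energy, unless something else is named; a barrier is counted from the reactant at its lowest located minimum. Both barriers are counted from one and the same reactant minimum, which allows them to be set side by side directly. The calculation finds that going from the boat path to the chair path lowers the barrier in electronic energy above the reactant at its lowest located minimum at ωB97M-V/def2-TZVP//B3LYP-D3(BJ)/def2-SVP in the gas phase by 3.5 kcal/mol, from 34.7 kcal/mol to 31.2 kcal/mol. On the verdict, the chair path is favoured over the boat path, of the paths computed.

Does the product side separate the two paths? For the two diastereomers, the reaction energy in electronic energy between the separate, relaxed molecules of the two sides at ωB97M-V/def2-TZVP//B3LYP-D3(BJ)/def2-SVP in the gas phase on the boat path, -10.4 kcal/mol, and that on the chair path, -10.6 kcal/mol, are about the same.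

What then sets the transition states apart? A good deal is shared: the two paths are about the same in the mean share of their change in bond order that the two forming and breaking bonds have made, the charge on C2, the charge on O1, the charge on C5 and the charge on C8, all at the transition state. One measure that does distinguish them is how evenly the six bond changes go along with one another, and here the synchronicity at the chair transition state, 0.59, is larger than that at the boat transition state, 0.53.

A final check concerns the level at which the geometries themselves were optimised, where the barrier in electronic energy above the reactant at its lowest located minimum at B3LYP-D3(BJ)/def2-SVP in the gas phase on the chair path, 25.9 kcal/mol, is lower than that on the boat path, 28.0 kcal/mol.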